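Let us put the step on the board: `CC(=O)OC[C:3]#[N+:9][CH-:2][C:5](C#N)=[CH2:8]>>CC(=O)OC[C:3]1=[N:9][CH:2]=[C:5](C#N)[CH2:8]1`. On the left, C3 carries the acetoxymethyl group and is triple-bonded to N9, which holds the formal positive charge. N9 is joined to C2, a carbon with one hydrogen and the formal negative charge. C2 is joined to C5, which bears the cyano group, and C5 is double-bonded to C8, a methylene end. On the right, the new bond C3-C8 closes a ring. C5-C8 drops to a single bond, C2-C5 gains double-bond character, and C3-N9 is drawn double. The product has a five-membered ring with one nitrogen in it. As drawn, from left to right, this step is a 1,5-electrocyclisation of a C-vinyl nitrile ylide.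

How high is the climb to the saddle point, and which number do we write down for it? Does that number move when we change the kind of energy? And from which starting point do we count?

We need an energy now. What follows is electronic energy at ωB97M-V/def2-TZVP on geometries from B3LYP-D3(BJ)/def2-SVP in the gas phase, with each barrier counted from the reactant at its lowest located minimum, wherever nothing else is named. The calculation places the step at a barrier of 10.9 kcal/mol above the reactant at its lowest located minimum, in electronic energy at ωB97M-V/def2-TZVP//B3LYP-D3(BJ)/def2-SVP in the gas phase. With zero-point energy in the count, we reach a barrier of 10.6 kcal/mol above the reactant at its lowest located minimum, in electronic energy with zero-point energy at ωB97M-V/def2-TZVP//B3LYP-D3(BJ)/def2-SVP in the gas phase. Going on to enthalpy, we write a barrier of 10.0 kcal/mol above the reactant at its lowest located minimum, in enthalpy at ωB97M-V/def2-TZVP//B3LYP-D3(BJ)/def2-SVP in the gas phase.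

The free energy of activation is the difference in free energy between the saddle point and the starting minimum, the quantity that enters the rate constant of transition state theory. Treating every mode as harmonic, we arrive at a barrier of 11.7 kcal/mol above the reactant at its lowest located minimum, in free energy (harmonic, 1 atm) at ωB97M-V/def2-TZVP//B3LYP-D3(BJ)/def2-SVP in the gas phase. Handling the low modes after Grimme, we have a barrier of 11.3 kcal/mol above the reactant at its lowest located minimum, in free energy (low modes after Grimme, 1 atm) at ωB97M-V/def2-TZVP//B3LYP-D3(BJ)/def2-SVP in the gas phase.

What about the standard state? The harmonic treatment now gives a barrier of 11.7 kcal/mol above the reactant at its lowest located minimum, in free energy (harmonic, 1 M) at ωB97M-V/def2-TZVP//B3LYP-D3(BJ)/def2-SVP in the gas phase. The Grimme treatment gives a barrier of 11.3 kcal/mol above the reactant at its lowest located minimum, in free energy (low modes after Grimme, 1 M) at ωB97M-V/def2-TZVP//B3LYP-D3(BJ)/def2-SVP in the gas phase.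

Now the starting point. One molecule reacts here, so no complex of two partners enters the count. The path has a minimum of its own at its reactant end, and from there the calculation has a barrier of 10.8 kcal/mol above the minimum at the reactant end of the path, in electronic energy at ωB97M-V/def2-TZVP//B3LYP-D3(BJ)/def2-SVP in the gas phase.

Where does the step lead? The path ends with a reaction energy that comes to -40.2 kcal/mol between the minima at the two ends of the path, in electronic energy at B3LYP-D3(BJ)/def2-SVP in the gas phase. We also have a reaction energy that comes to -48.2 kcal/mol between the minima at the two ends of the path, in electronic energy at ωB97M-V/def2-TZVP//B3LYP-D3(BJ)/def2-SVP in the gas phase.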